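`O=[N+]([O-])/[CH:3]=[CH:8]/[CH:6]=[CH2:7].c1coc(C[CH:9]=[O:1])c1`

A nitro group sits on C3, one end of a chain of four carbons, C3, C8, C6 and C7, with double bonds at C8-C3 and C7-C6. The other end, C7, is a bare methylene end. In the second molecule, C9 is an aldehyde carbon doubly bonded to O1, and a methylene group links C9 to a furan ring. The step as drawn is `O=[N+]([O-])/[CH:3]=[CH:8]/[CH:6]=[CH2:7].c1coc(C[CH:9]=[O:1])c1>>O=[N+]([O-])[C@@H:3]1[CH:8]=[CH:6][CH2:7][C@H:9](Cc2ccco2)[O:1]1`.

Which bonds change? C7-C9 and C3-O1 are the two new bonds, and the new ring runs through C3, C8, C6, C7, C9 and O1. C6-C8 rises to a double bond, while C8-C3, C7-C6 and C9-O1 each drop to a single bond.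

The step drawn here, read from left to right, is a hetero-Diels-Alder reaction of a diene with a heterodienophile.

How high should the barrier be? The forecaster reasoned that a carbonyl group is a poor partner for an all-carbon diene because its carbon-oxygen pi bond is strong and polarized. It reasoned that the nitro group makes the diene electron poor and denies the partners complementary polarity. The forecaster mistook C3 for the most electron-poor carbon of the diene, though the nitro group makes C8 and C7 the electrophilic ones, and argued from this that the new bond at C3 should raise the barrier. The forecaster concluded that the barrier should stand clearly above that of a typical carbon-carbon cycloaddition.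

What should the whole step release? The forecaster reasoned that two pi bonds are traded for two sigma bonds and that the nitro group loses its conjugation with the diene. It expected the cyclic ether with the nitro group next to the ring oxygen to offer some stabilization. The forecaster concluded that the step should be exothermic.

Here the level is ωB97M-V/def2-TZVP//B3LYP-D3(BJ)/def2-SVP in the gas phase, energies are told in electronic energy and a barrier is measured from the separated molecules, save where something else is named. The transition state is endo, with the reacting atoms in a ring of six atoms. For it the calculation finds a barrier of 24.9 kcal/mol in electronic energy above the separated molecules at ωB97M-V/def2-TZVP//B3LYP-D3(BJ)/def2-SVP in the gas phase. On this climb, the blind forecast of 32.0 kcal/mol for the barrier in electronic energy above the separated molecules at ωB97M-V/def2-TZVP//B3LYP-D3(BJ)/def2-SVP in the gas phase was 7.1 kcal/mol too high.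

What happens to that number as the kind of energy changes? Zero-point energy is the vibrational energy that a molecule keeps even at absolute zero. Including it brings a barrier of 27.2 kcal/mol in electronic energy with zero-point energy above the separated molecules at ωB97M-V/def2-TZVP//B3LYP-D3(BJ)/def2-SVP in the gas phase. Enthalpy comes next, with a barrier of 26.1 kcal/mol in enthalpy above the separated molecules at ωB97M-V/def2-TZVP//B3LYP-D3(BJ)/def2-SVP in the gas phase. Free energy then has a barrier of 41.4 kcal/mol in free energy (harmonic, 1 atm) above the separated molecules at ωB97M-V/def2-TZVP//B3LYP-D3(BJ)/def2-SVP in the gas phase. At B3LYP-D3(BJ)/def2-SVP in the gas phase, free energy (harmonic, 1 atm) in place of electronic energy raises the barrier, counted from the separated molecules, by 16.5 kcal/mol. The Grimme treatment of low modes yields a barrier of 42.0 kcal/mol in free energy (low modes after Grimme, 1 atm) above the separated molecules at ωB97M-V/def2-TZVP//B3LYP-D3(BJ)/def2-SVP in the gas phase. The other standard state gives a barrier of 39.5 kcal/mol in free energy (harmonic, 1 M) above the separated molecules at ωB97M-V/def2-TZVP//B3LYP-D3(BJ)/def2-SVP in the gas phase, and with the Grimme treatment a barrier of 40.1 kcal/mol in free energy (low modes after Grimme, 1 M) above the separated molecules at ωB97M-V/def2-TZVP//B3LYP-D3(BJ)/def2-SVP in the gas phase.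

Where does the step lead? The path closes with a -27.6 kcal/mol reaction energy in electronic energy between the minima at the two ends of the path at ωB97M-V/def2-TZVP//B3LYP-D3(BJ)/def2-SVP in the gas phase. The step also has a -25.6 kcal/mol reaction energy in electronic energy between the minima at the two ends of the path at B3LYP-D3(BJ)/def2-SVP in the gas phase. The molecules show a -31.1 kcal/mol reaction energy in electronic energy between the separate, relaxed molecules of the two sides at ωB97M-V/def2-TZVP//B3LYP-D3(BJ)/def2-SVP in the gas phase. The blind forecast of -14.0 kcal/mol for the reaction energy in electronic energy between the separate, relaxed molecules of the two sides at ωB97M-V/def2-TZVP//B3LYP-D3(BJ)/def2-SVP in the gas phase was 17.1 kcal/mol too high.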